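Look first at what sits on the reacting atoms. In the diene `[CH2:8]=[CH:9]/[CH:6]=[CH:7]/OC` a methoxy group stands on C7, while C8 is a plain methylene end. In the partner `C/[CH:1]=[CH:4]/C=O` a methyl group stands on C1 and the aldehyde group on C4. What has to happen? C8-C4 forms and C7-C1 forms, so a ring of six carbons closes: `CO[C@@H:7]1[CH:6]=[CH:9][CH2:8][C@@H:4](C=O)[C@@H:1]1C`. In the same step C9-C6 rises to a double bond, while C8-C9, C6-C7 and C1-C4 drop to single bonds.

How high would you put the climb from the drawing alone? The forecaster reasoned that the methoxy group pushes electron density into the diene, and that the aldehyde group pulls it out of the alkene. It expected this pairing to ease the barrier. The methyl group on C1 should cost something at the forming bond, and the exo approach was expected to cost something too. For the reaction energy, the forecaster reasoned that two pi bonds are traded for two sigma bonds. It expected the release to be trimmed by the conjugation given up on both partners.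

One term needs a word before any number comes. What does the treatment of low modes after Grimme do? It lets each vibration's entropy lie between that of a harmonic oscillator and that of a free rotor, closer to the rotor the softer the vibration, while zero-point energy and enthalpy stay harmonic. Keep that in mind for the moment when it turns up below.

Now you need a convention: unless something else is named, an energy here is an electronic energy at ωB97M-V/def2-TZVP on geometries from B3LYP-D3(BJ)/def2-SVP in the gas phase, and a barrier is counted from the separated molecules. At the saddle point, a ring of six reacting atoms, the calculation finds a 20.1 kcal/mol barrier in electronic energy above the separated molecules at ωB97M-V/def2-TZVP//B3LYP-D3(BJ)/def2-SVP in the gas phase. On that height, the blind forecast of 18.0 kcal/mol for the barrier in electronic energy above the separated molecules at ωB97M-V/def2-TZVP//B3LYP-D3(BJ)/def2-SVP in the gas phase lies 2.1 kcal/mol under the calculated value. The blind forecast of -35.0 kcal/mol for the reaction energy in electronic energy between the separate, relaxed molecules of the two sides at ωB97M-V/def2-TZVP//B3LYP-D3(BJ)/def2-SVP in the gas phase lies 2.3 kcal/mol over the calculated value.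

Is that number the barrier? It is one of several. Step through the kinds of energy: going from electronic energy to electronic energy with zero-point energy at B3LYP-D3(BJ)/def2-SVP in the gas phase raises the barrier, counted from the separated molecules, by 1.7 kcal/mol. Next, going from electronic energy to enthalpy at B3LYP-D3(BJ)/def2-SVP in the gas phase moves the barrier, counted from the separated molecules, by 0.8 kcal/mol, which counts as about the same. Then comes the free energy: going from electronic energy to free energy (harmonic, 1 atm) at B3LYP-D3(BJ)/def2-SVP in the gas phase raises the barrier, counted from the separated molecules, by 14.8 kcal/mol. With the low modes treated after Grimme, going from electronic energy to free energy (low modes after Grimme, 1 atm) at B3LYP-D3(BJ)/def2-SVP in the gas phase raises the barrier, counted from the separated molecules, by 15.4 kcal/mol. In the other standard state you get a 33.0 kcal/mol barrier in free energy (harmonic, 1 M) above the separated molecules at ωB97M-V/def2-TZVP//B3LYP-D3(BJ)/def2-SVP in the gas phase.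

Keep the geometries and change the level: on the geometries optimised at B3LYP-D3(BJ)/def2-SVP, the saddle point's and those of the minima on both sides, the barrier in electronic energy above the separated molecules in the gas phase comes to 13.6 kcal/mol at B3LYP-D3(BJ)/def2-SVP, 11.6 kcal/mol at PBE0-D3(BJ)/def2-SVP, 17.2 kcal/mol at ωB97X-D/def2-SVP and 20.1 kcal/mol at ωB97M-V/def2-TZVP. Last, the medium: going from the gas phase to a conductor-like polarizable continuum model of toluene at B3LYP-D3(BJ)/def2-SVP, in electronic energy, raises the barrier, counted from the separated molecules, by 1.4 kcal/mol, and going from the gas phase to a conductor-like polarizable continuum model of acetonitrile at B3LYP-D3(BJ)/def2-SVP, in electronic energy, raises the barrier, counted from the separated molecules, by 2.6 kcal/mol.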